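We put on the board only what the forecaster could see: the structures, the bonds that change, the level and the medium. Every computed energy, distance and bond order stays hidden from it. The step on the board is `Clc1ccccc1-[n:6]1[n:3][cH:8][n:5][n:7]1>>Clc1ccccc1[N-:6][N+:3]#[CH:8].[N:5]#[N:7]`. The step drawn here, read from left to right, is a loss of dinitrogen from a 2-substituted tetrazole to a nitrile imine.

Let us read the drawing slowly. The reactant `Clc1ccccc1-[n:6]1[n:3][cH:8][n:5][n:7]1` has a five-membered ring of four nitrogens and one carbon. N6 carries the ortho-chlorophenyl group, and C8 carries the only ring hydrogen. Going round the ring from N6 we meet N3, C8, N5 and N7, and N7 is bonded back to N6. Two ring bonds break, C8-N5 and N6-N7. That cuts the ring into two fragments. N5 and N7 leave as `N#N`, and N6, N3 and C8 stay on the aryl ring in `C#[N+][N-]c1ccccc1Cl`.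

What can a mind do with this drawing alone? The forecaster reasoned that the reactant would lose the stabilization of its ring. It reasoned that the products would sit above the reactant and that the step would be endothermic. It expected the aryl ring to spread the negative charge developing on N6 and to lower the barrier somewhat. It also expected the ortho chlorine to twist that ring and blunt part of this help. The forecaster guessed one figure for the barrier from these points.

The forecaster reasoned that an endothermic step should have a transition state nearer the products. The forecaster concluded that the transition state would be late. It expected both breaking bonds to be well stretched at that point. The forecaster thought N6-N7 the weaker of the two. It expected the aryl group to assist that cleavage by accepting charge on N6. The forecaster pictured N6-N7 stretched beyond C8-N5 and guessed a distance for each.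

Now we turn to the calculation. The level is ωB97M-V/def2-TZVP//B3LYP-D3(BJ)/def2-SVP in the gas phase, the energies are given in enthalpy and a barrier is counted from the minimum at the reactant end of the path, unless something else is named. We take the two ends of the path to begin with, and there we have a reaction energy of 16.1 kcal/mol between the minima at the two ends of the path, in enthalpy at ωB97M-V/def2-TZVP//B3LYP-D3(BJ)/def2-SVP in the gas phase. For the crossing between those ends the calculation arrives at a barrier that comes to 43.1 kcal/mol above the minimum at the reactant end of the path, in enthalpy at ωB97M-V/def2-TZVP//B3LYP-D3(BJ)/def2-SVP in the gas phase. The blind forecast of 40.0 kcal/mol for the barrier in enthalpy above the minimum at the reactant end of the path at ωB97M-V/def2-TZVP//B3LYP-D3(BJ)/def2-SVP in the gas phase proved 3.1 kcal/mol too low.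

Now the shape of that crossing. The path runs in two stages through a single transition state, with no minimum between them.

Next we walk along the two breaking bonds, distance by distance. The optimised structures give a C8-N5 distance of 1.36 Å at the reactant end of the path and a C8-N5 distance of 1.77 Å at the transition state. The forecast of 1.95 Å for C8-N5 proved 0.18 Å too long. The other breaking bond has an N6-N7 distance of 1.34 Å at the reactant end of the path and an N6-N7 distance of 2.27 Å at the transition state. The forecast of 2.10 Å for N6-N7 proved 0.17 Å too short.

Distances are one measure, and we also want to know how far each bond has come. By bond order is meant the Wiberg bond order in the IAO basis, by charge the IAO charge, at B3LYP-D3(BJ)/def2-SVP. The saddle point carries a bond order of 0.55 for C8-N5 at the transition state and a bond order of 0.26 for N6-N7. Two further bonds belong on the board, and the same structure holds a bond order of 1.91 for C8-N3 and a bond order of 2.55 for N7-N5. Set against the two ends of the path, C8-N5 has made 60% of its change in bond order, and N6-N7 has made 80% of its change in bond order. On average the two breaking bonds stand at 70% of their change in bond order. The blind forecast that the transition state would be late holds: the transition state is late.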